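`O=[C:8]([NH2:5])[CH3:6].NC[CH:2]=[O:4]`

What happens to the atoms in this step, and how far apart do the two ways of stating its barrier lie?

Start with the drawing: C8 bears a methyl group, a carbonyl oxygen and the nitrogen N5, while C2 is an aldehyde carbon with a methylene group next to it that carries an amino group: `O=[C:8]([NH2:5])[CH3:6].NC[CH:2]=[O:4]>>O=[C:8]=[NH:5].NC[CH:2]([OH:4])[CH3:6]`. This step is classed by the bonds that change in it: a carbon-carbon bond forms, a hydrogen-oxygen bond forms, a carbon-carbon bond breaks, a hydrogen-nitrogen bond breaks, a carbon-nitrogen single bond becomes a double bond and a carbon-oxygen double bond becomes a single bond; the other members are steps that start from two molecules, taken from a public data set and computed anew, that share this pattern. The class takes in which changing bonds share an atom and leaves out all else in a structure; in size the members go up to 10 non-hydrogen atoms.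

The molecule on the left is acetamide, and H5 is one of the two hydrogens on N5. The molecule on the right is aminoacetaldehyde, with one hydrogen on C2 and a double bond from C2 to O4. The methyl carbon C6 changes partner: C6-C8 breaks and C2-C6 forms. H5 changes partner too: N5-H5 breaks and O4-H5 forms. C8-N5 rises to a double bond, and C2-O4 drops to a single bond. At the saddle point the reacting atoms form a ring of six atoms: C2, O4, H5, N5, C8 and C6. One product is isocyanic acid, where C8 now bears N5 and its oxygen, each by a double bond, and N5 bears one hydrogen. The other is an amino alcohol, where C2 now bears the methyl group and a hydroxyl group made of O4 and the former H5.

Measured from the separated molecules, the two barriers share one level, B3LYP-D3(BJ)/def2-SVP, which also gave geometries and harmonic frequencies; each gas counts as ideal, 1 atm, 298.15 K; in this class two molecules meet at the saddle point. From electronic to Gibbs free energy a barrier adds three changes: zero-point energy, thermal enthalpy, and entropy times minus the temperature. This step's barrier goes from 66.1 kcal/mol in electronic energy to 78.1 kcal/mol in free energy: by +12.0 kcal/mol. The entropy term alone comes to +14.3 kcal/mol: at the saddle point two molecules move as one unit, and free motion has turned into vibration. Over 92 counted steps of the class: a median correction of +11.3 kcal/mol, +9.6 kcal/mol to +12.6 kcal/mol for four in five; this step's correction lies inside that range. With only the electronic barrier of a further step in hand: add 11.3 kcal/mol, keep 1.7 kcal/mol as margin; at least four of five counted steps lay inside. Applied here the rule yields 77.4 kcal/mol, the calculation 78.1 kcal/mol; that leaves 0.7 kcal/mol, which is inside the margin. On the same geometries the more reliable ωB97M-V/def2-TZVP gives this step an electronic barrier of 74.0 kcal/mol.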